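`F[C:7]F.C[C:2](C1CC1)=[CH2:4]`

One group changes, and I start there. C2 of the alkene carries a methyl group in both reactions, and its second substituent is either a cyclopropyl group or a methoxymethyl group. Nothing else differs. I draw the cyclopropyl reaction: `F[C:7]F.C[C:2](C1CC1)=[CH2:4]>>C[C@:2]1(C2CC2)[C:7](F)(F)[CH2:4]1`. The methoxymethyl reaction carries the same labels, with `C=C(C)COC` as the alkene in place of `C=C(C)C1CC1`.

The other reactant is `F[C:7]F` in both. Its carbon C7 carries two fluorines and must bind twice. I read the bonds off the drawing. C7-C4 forms at the methylene end. C7-C2 forms at the substituted end. C4-C2 drops to a single bond. C7, C2 and C4 end up in one ring, and the product of the cyclopropyl member is `C[C@@]1(C2CC2)CC1(F)F`.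

Now I place the change. The varied group sits directly on C2, an atom that gains a bond. C4 stands across the double bond from it. That leaves me with open questions. What does the swap do to the barrier? Does the bond at C2 look different between the members at the transition state? Does the bond at C4? Does the end of the step move?

I need energies now. The level is ωB97M-V/def2-TZVP//B3LYP-D3(BJ)/def2-SVP in the gas phase, the energies are given in electronic energy and a barrier is counted from the separated molecules, unless something else is named. I go straight to the barrier. Going from the methoxymethyl member to the cyclopropyl member lowers the barrier in electronic energy above the separated molecules at ωB97M-V/def2-TZVP//B3LYP-D3(BJ)/def2-SVP in the gas phase by 2.7 kcal/mol, from 7.6 kcal/mol to 4.9 kcal/mol.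

I commit to that number and go to the saddle points. The group stands on C2. The bond to ask about now is C7-C2, and then C7-C4. I take the cyclopropyl member. C7-C2 at the transition state of the cyclopropyl member, 2.61 Å, is longer than C7-C4, 2.01 Å. I turn to the methoxymethyl member. C7-C2 at the transition state of the methoxymethyl member, 2.58 Å, is longer than C7-C4, 1.98 Å.

I leave the distances now. Bond orders are Wiberg bond orders in the IAO basis, at B3LYP-D3(BJ)/def2-SVP. I put the two members side by side, and I ask how far the forming bonds have come and how evenly they change. The two members are about the same in the C7-C4 distance, the C7-C2 distance, the mean share of their change in bond order that the two forming bonds have made and the synchronicity, all at the transition state. Where on the path do the saddle points sit? The transition state is early in both members.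

Then the end of the step, with the ring closed. The reaction energy in electronic energy between the separate, relaxed molecules of the two sides at ωB97M-V/def2-TZVP//B3LYP-D3(BJ)/def2-SVP in the gas phase for the methoxymethyl member, -50.5 kcal/mol, and that for the cyclopropyl member, -49.9 kcal/mol, are about the same. One comparison remains, the barrier once more. The barrier in electronic energy above the separated molecules at B3LYP-D3(BJ)/def2-SVP in the gas phase for the cyclopropyl member, -2.7 kcal/mol, is lower than that for the methoxymethyl member, -0.9 kcal/mol.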